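What happens to the atoms in `CC[C:3](C)=[N+:9]=[N-:6].Cl[C:7]#[CH:4]>>CC[C@:3]1(C)[N:9]=[N:6][CH:4]=[C:7]1Cl`, and how high is the barrier of this step?

The step drawn here, read from left to right, is a 1,3-dipolar cycloaddition of a diazo compound to an alkyne.

Good question, and the drawing answers the part about the atoms, so let us read it slowly, beginning with the groups at the reacting atoms. In the diazo compound `CC[C:3](C)=[N+:9]=[N-:6]`, C3 bears a methyl group and an ethyl group, and a double bond ties it to N9. N9 carries the formal plus charge and has a second double bond, to N6. N6 is the end of the chain and carries the formal minus charge. In the alkyne `[CH:4]#[C:7]Cl`, C7 bears the chlorine and C4 bears a hydrogen, and a triple bond joins these two carbons. Each molecule therefore brings two reacting ends: C3 and N6 on one side, C7 and C4 on the other.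

Now read across the arrow and pair those ends. Two bonds form. The new bond C3-C7 joins the carbon with the methyl and ethyl groups to the carbon with the chlorine. The new bond N6-C4 joins the end nitrogen to the carbon with the hydrogen. C3-N9 drops to a single bond, and C7-C4 drops to a double bond. N9-N6 is drawn as a double bond on both sides of the arrow, and the two formal charges are absent from the product as drawn. No bond breaks, and every atom of both molecules stays in the product.

That product, `CC[C@:3]1(C)[N:9]=[N:6][CH:4]=[C:7]1Cl`, holds a new five-membered ring of C3, N9, N6, C4 and C7. C3 now bears four different neighbours: methyl, ethyl, N9 and C7. C7 bears the chlorine and C4 its hydrogen, with the ring double bond between them.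

Counted from the separated molecules; in this class two molecules meet at the saddle point; all at B3LYP-D3(BJ)/def2-SVP in the gas phase, the geometries and harmonic frequencies too. Vibrations keep half a quantum each even at absolute zero: the zero-point energy; its change on the way to the saddle point goes into the barrier. The barrier goes from 5.7 kcal/mol in electronic energy to 6.6 kcal/mol with zero-point energy: by +0.9 kcal/mol. Four in five of 227 counted reactions of the class show a correction from +0.5 kcal/mol to +1.2 kcal/mol, median +0.8 kcal/mol. A margin of 0.4 kcal/mol around the electronic barrier plus 0.8 kcal/mol took in at least four in five of these reactions: keep it for a further reaction. For this reaction the sum is 6.5 kcal/mol, the computed barrier 6.6 kcal/mol: a gap of 0.1 kcal/mol, inside the margin.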